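`COC[C:7]#[N+:9][N-:5][C:4](c1ccccc1)=[O:2]`

A methoxymethyl group on C7 and a phenyl group on C4: those are the two substituents in `COC[C:7]#[N+:9][N-:5][C:4](c1ccccc1)=[O:2]>>COC[c:7]1[n:9][n:5][c:4](-c2ccccc2)[o:2]1`. The step drawn here, read from left to right, is a ring closure of an N-acyl nitrile imine to a 1,3,4-oxadiazole.

Note to self on the reactant, `COC[C:7]#[N+:9][N-:5][C:4](=[O:2])c1ccccc1`. Start at the ether end: a methoxy oxygen, a methylene carbon, then C7. C7 has two neighbours, that methylene carbon and N9, and it is joined to N9 by a triple bond. N9 bears the formal positive charge and has C7 and N5 as its neighbours. N5 bears the formal negative charge and sits between N9 and C4. C4 is a carbonyl carbon: it holds O2 by a double bond, and the phenyl group and N5 by single bonds. O2 is bonded to C4 alone. The five atoms C7, N9, N5, C4 and O2 form an open chain, with C7 at one end and O2 at the other. The phenyl ring is the only ring in the molecule.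

One bond forms: C7-O2, between the two ends of the chain, so a five-membered ring closes, giving `COC[c:7]1[n:9][n:5][c:4](-c2ccccc2)[o:2]1`. The other three changes are changes of order. C7-N9 drops from a triple to a double bond, C4-O2 drops to a single bond, and N5-C4 rises to a double bond. In the new ring O2 links C7, which bears the methoxymethyl group, to C4, which bears the phenyl group, and neither nitrogen carries a formal charge.

Electronic energies in the gas phase, barriers from the reactant at its lowest located minimum; both levels on geometries from B3LYP-D3(BJ)/def2-SVP. 7.6 kcal/mol at M06-2X/def2-TZVP, 4.4 kcal/mol at ωB97M-V/def2-TZVP: this step's barrier moves by -3.2 kcal/mol between the two. For that change the class's median is -3.2 kcal/mol over 97 steps computed alike; eight of ten lie between -3.4 kcal/mol and -3.1 kcal/mol; this step lies inside that span. What to allow for on a next step of this class computed alike: 0.2 kcal/mol around the barrier at M06-2X/def2-TZVP with the class's median added, as in eight of ten or more of these steps. On this step itself 7.6 kcal/mol with the median added gives 4.4 kcal/mol, 0.0 kcal/mol from the 4.4 kcal/mol at ωB97M-V/def2-TZVP: within that allowance; without the median added the miss is 3.2 kcal/mol; this step is one of the 97 steps counted.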